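Question: for the step `CCC[N:6]([C:4](C)=[O:2])[Si:1](C)(C)C>>CCC/[N:6]=[C:4](\C)[O:2][Si:1](C)(C)C`, how high is the barrier, and what does each level of theory give for this same saddle point?

Answer: Si1-O2 has to form and Si1-N6 has to break. In the same step N6-C4 rises to a double bond and C4-O2 drops to a single bond. Si1 carries three methyl groups and stands on N6 in the reactant and on O2 in the product. N6 also bears the propyl chain, and C4 bears one methyl group on both sides.

The step drawn here, read from left to right, is a 1,3-shift of a silyl group from nitrogen to oxygen.

The saddle point and the minima on both sides were optimised at B3LYP-D3(BJ)/def2-SVP in the gas phase, and every other level named here is a single point on those geometries. How high is the barrier at the geometry's own level? What is the reaction energy there? What does each other level give for both, and how far does its barrier stand from the one at the geometry's own level?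

Unless something else is named, an energy here is an electronic energy at B3LYP-D3(BJ)/def2-SVP in the gas phase, and a barrier is counted from the reactant at its lowest located minimum. For this step the calculation gives a barrier of 18.0 kcal/mol in electronic energy above the reactant at its lowest located minimum at B3LYP-D3(BJ)/def2-SVP in the gas phase. Reactant and product are separated by a reaction energy of 4.5 kcal/mol in electronic energy between the separate, relaxed molecules of the two sides at B3LYP-D3(BJ)/def2-SVP in the gas phase.

Next comes the same functional with another basis set. A single point on the saddle point and the minima yields a barrier of 16.9 kcal/mol in electronic energy above the reactant at its lowest located minimum at B3LYP-D3(BJ)/6-31G(d)//B3LYP-D3(BJ)/def2-SVP in the gas phase. For the two sides of the step this level has a reaction energy of 3.4 kcal/mol in electronic energy between the separate, relaxed molecules of the two sides at B3LYP-D3(BJ)/6-31G(d)//B3LYP-D3(BJ)/def2-SVP in the gas phase. Going from B3LYP-D3(BJ)/def2-SVP to B3LYP-D3(BJ)/6-31G(d)//B3LYP-D3(BJ)/def2-SVP, in electronic energy in the gas phase, lowers the barrier, counted from the reactant at its lowest located minimum, by 1.1 kcal/mol.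

Now the basis set of the geometry's own level stays and another functional takes over. The step here has a barrier of 16.6 kcal/mol in electronic energy above the reactant at its lowest located minimum at PBE0-D3(BJ)/def2-SVP//B3LYP-D3(BJ)/def2-SVP in the gas phase. Its two sides are separated by a reaction energy of 5.5 kcal/mol in electronic energy between the separate, relaxed molecules of the two sides at PBE0-D3(BJ)/def2-SVP//B3LYP-D3(BJ)/def2-SVP in the gas phase. Going from B3LYP-D3(BJ)/def2-SVP to PBE0-D3(BJ)/def2-SVP//B3LYP-D3(BJ)/def2-SVP, in electronic energy in the gas phase, lowers the barrier, counted from the reactant at its lowest located minimum, by 1.4 kcal/mol.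

Two further levels differ from the geometry's own in functional and basis set alike. The first of them gives this saddle point a barrier of 15.8 kcal/mol in electronic energy above the reactant at its lowest located minimum at ωB97M-V/def2-TZVP//B3LYP-D3(BJ)/def2-SVP in the gas phase. Reactant and product are separated by a reaction energy of 2.6 kcal/mol in electronic energy between the separate, relaxed molecules of the two sides at ωB97M-V/def2-TZVP//B3LYP-D3(BJ)/def2-SVP in the gas phase. Going from B3LYP-D3(BJ)/def2-SVP to ωB97M-V/def2-TZVP//B3LYP-D3(BJ)/def2-SVP, in electronic energy in the gas phase, lowers the barrier, counted from the reactant at its lowest located minimum, by 2.2 kcal/mol.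

The remaining level yields a barrier of 19.1 kcal/mol in electronic energy above the reactant at its lowest located minimum at ωB97X-D/6-311+G(d,p)//B3LYP-D3(BJ)/def2-SVP in the gas phase. The two sides of the step come to a reaction energy of 6.1 kcal/mol in electronic energy between the separate, relaxed molecules of the two sides at ωB97X-D/6-311+G(d,p)//B3LYP-D3(BJ)/def2-SVP in the gas phase. Going from B3LYP-D3(BJ)/def2-SVP to ωB97X-D/6-311+G(d,p)//B3LYP-D3(BJ)/def2-SVP, in electronic energy in the gas phase, raises the barrier, counted from the reactant at its lowest located minimum, by 1.1 kcal/mol.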